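In `O=C[C:1]([CH:4]=[CH2:7])=[N+:5]=[N-:8]>>O=C[C:1]1=[CH:4][CH2:7][N:8]=[N:5]1`, the bond to be made is C7-N8, and no bond has to be broken. As drawn, from left to right, this step is a 1,5-electrocyclisation of a vinyldiazo compound to a 3H-pyrazole. The reactant `[CH2:7]=[CH:4][C:1](C=O)=[N+:5]=[N-:8]` is built around C1, which carries a formyl group, the vinyl unit of C4 and C7, and the diazo unit of N5 and N8, with N5 bound to C1 and N8 at the open end. N5 bears the formal positive charge and N8 the formal negative charge. C7 is a terminal methylene carbon, C4 bears one hydrogen, and C1 bears none. C4-C1 rises to a double bond, and C7-C4 and C1-N5 each drop to a single bond. The product `O=C[C:1]1=[CH:4][CH2:7][N:8]=[N:5]1` is a five-membered ring of C1, C4, C7, N8 and N5, in which N5 and N8 carry no formal charge. Every structure stays as optimised in the gas phase; a solvent model changes the energy alone; the level is B3LYP-D3(BJ)/def2-SVP throughout, and the kind of energy is electronic; a barrier is counted from the reactant at its lowest located minimum. For this step a barrier of 29.2 kcal/mol in a conductor-like polarizable continuum model of acetonitrile stands beside one of 28.2 kcal/mol in the SMD (solvation model based on density) continuum model of acetonitrile: a change of -1.0 kcal/mol. In the class as counted, 97 steps, this change of model moves the barrier by -0.6 kcal/mol in the median; -0.7 kcal/mol to -0.3 kcal/mol covers eight of ten steps; this step is one of the counted; it lies below that span. With a further step of the class in view, the estimate of the barrier in the SMD model of acetonitrile is the value in the conductor-like model of acetonitrile less 0.6 kcal/mol, plus or minus 0.3 kcal/mol, the farthest that the span runs from its median; the margin tells how well the one model's barrier can stand in for the other's, nothing on either model's accuracy. Taking this step as the case, 29.2 kcal/mol less 0.6 kcal/mol is 28.6 kcal/mol; the calculation in the SMD model of acetonitrile gives 28.2 kcal/mol, a distance of 0.4 kcal/mol, outside the margin; had nothing been taken off, 1.0 kcal/mol would lie between the two.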